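The methoxy group of the diene `[CH2:9]=[CH:8][C:1](=[CH2:2])OC` sits on C1, and C1 is bonded to C2, one end of the diene. The aryl ring of the aldehyde `[O:7]=[CH:3]c1ccccc1Cl` sits on C3, with a chlorine atom beside the point of attachment. In `CO[C:1]([CH:8]=[CH2:9])=[CH2:2].Clc1ccccc1[CH:3]=[O:7]>>CO[C:1]1=[CH:8][CH2:9][C@H:3](c2ccccc2Cl)[O:7][CH2:2]1` two bonds form, C9-C3 and C2-O7, and a ring of six atoms closes through C1, C8, C9, C3, O7 and C2. In the bromo member the diene `[CH2:9]=[CH:8][C:1](=[CH2:2])Br` carries a bromine atom on C1 in place of the methoxy group, and all else stays as drawn. C1 gains no bond to the aldehyde, so the varied group stands next to C2, an atom that gains a bond, and C9 is reached through C8.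

The forecaster reasoned that the methoxy group would raise the occupied orbital of the diene and enrich the diene generally. It thought that the bromine would do little for that orbital. The forecaster also reasoned that the strongest effect of the methoxy group would fall on C2 and would be muted at this carbon bonding to O7. The forecaster expected the methoxy diene to have the lower barrier by a moderate margin.

Energies are given in electronic energy at ωB97M-V/def2-TZVP//B3LYP-D3(BJ)/def2-SVP in the gas phase and a barrier is counted from the separated molecules, unless something else is named. On the direction of the change, the blind forecast that the methoxy member would have the lower barrier does not hold: the barrier in electronic energy above the separated molecules at ωB97M-V/def2-TZVP//B3LYP-D3(BJ)/def2-SVP in the gas phase for the bromo member, 23.9 kcal/mol, is lower than that for the methoxy member, 28.4 kcal/mol. The blind forecast of 2.5 kcal/mol for the gap by which the methoxy member would lie below the other, both barriers taken in electronic energy above the separated molecules at ωB97M-V/def2-TZVP//B3LYP-D3(BJ)/def2-SVP in the gas phase, came out 7.0 kcal/mol too large. In the calculation, the barrier in electronic energy above the separated molecules at ωB97M-V/def2-TZVP//B3LYP-D3(BJ)/def2-SVP in the gas phase of the methoxy member lies 4.5 kcal/mol above that of the bromo member.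

The forming bonds can now be taken in turn. Bond orders are Wiberg bond orders in the IAO basis, at B3LYP-D3(BJ)/def2-SVP. C2-O7 stands beside the varied group, and the two members are about the same in the C2-O7 distance and the mean share of their change in bond order that the two forming bonds have made, all at the transition state. At C9, the end reached through C8, C9-C3 at the transition state of the methoxy member, 2.03 Å, is shorter than that bond at the transition state of the bromo member, 2.10 Å. The evenness of the two bonds appears in the synchronicity: the methoxy member has a synchronicity of 0.94 at the transition state of the methoxy member, and the bromo member has a synchronicity of 0.99 at the transition state of the bromo member. C9-C3 and C2-O7 are about equally far along at the transition state of the bromo member. The transition state is central in both members. The step ends in the ring products `COC1=CC[C@H](c2ccccc2Cl)OC1` and `Clc1ccccc1[C@H]1CC=C(Br)CO1`, and the reaction energy in electronic energy between the separate, relaxed molecules of the two sides at ωB97M-V/def2-TZVP//B3LYP-D3(BJ)/def2-SVP in the gas phase for the bromo member, -27.6 kcal/mol, is lower than that for the methoxy member, -26.2 kcal/mol. The barrier in electronic energy above the separated molecules at B3LYP-D3(BJ)/def2-SVP in the gas phase for the bromo member, 18.2 kcal/mol, is lower than that for the methoxy member, 22.5 kcal/mol.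

Does the C9-C3 distance at the transition state go along with the barrier here? In this pair the lower barrier in electronic energy above the separated molecules at ωB97M-V/def2-TZVP//B3LYP-D3(BJ)/def2-SVP in the gas phase goes with the longer C9-C3 distance at the transition state.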